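`[CoH:6]<-1(<-[P:4](C)(c2ccccc2)C)(<-[CH2:1]=[CH:2]1COC(=O)Nc1c(nc(cc1)NCc1ccc(Cl)cc1)N)(<-[C-:3]#[O+])<-[C-]#[O+]`

Next to Co6 sit the hydride H6 and the alkene C1-C2, held side-on, and the chain on C2 ends in a carbamate-linked aminopyridine with a chlorobenzylamino group.

`[CoH:6]<-1(<-[P:4](C)(c2ccccc2)C)(<-[CH2:1]=[CH:2]1COC(=O)Nc1c(nc(cc1)NCc1ccc(Cl)cc1)N)(<-[C-:3]#[O+])<-[C-]#[O+]>>[Co:6](<-[C-]#[O+])([CH2:1][CH2:2]COC(Nc1ccc(nc1N)NCc1ccc(Cl)cc1)=O)(<-[C-:3]#[O+])<-[P:4](c1ccccc1)(C)C`

In the starting complex Co6 bears dimethylphenylphosphine and two carbon monoxide ligands. The step is an insertion of an alkene into a cobalt-hydrogen bond that gives the linear alkyl. C2-H6 forms while Co6-H6 and Co6-C2 turn into an agostic contact. The source of both energies and geometries is a neural network potential, OrbMol v2; OrbMol v2 imitates ωB97M-V/def2-TZVPD, and a small network trained at that level on like steps corrected geometries and energies alike. The complex was treated as a singlet throughout.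

The forecaster was given the drawing, the kind of step, the method and a note on the starting form, and no number. The forecaster read a crowded, electron-rich centre of fluxional geometry. It reasoned that the alkene began out of line with the metal-hydrogen bond, so part of the barrier went on turning it, and it judged that turn dearer than in an all-carbonyl analogue, as the phosphine pushed electrons back into the alkene and P4 beside H6 resisted a little. It still judged hydride migration on cobalt intrinsically easy, since the hydrogen's nondirectional orbital could keep bonding to both partners, and it expected a modest barrier. It reasoned that the side chain was too remote to matter electronically at the transition state, though the chain added some bulk near C2. The forecaster weighed the lost alkene pi bond and metal-hydrogen bond against the new carbon-hydrogen and metal-carbon bonds, and it expected a mildly downhill step, helped by a beta-agostic contact or a weak approach from the carbamate. It expected an early to central, three-centred saddle point, with Co6-H6 stretched only slightly and C2-H6 still long.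

Now the calculation. At the start the alkene lies across the line from Co6 to H6, and at the transition state it is still partly turned. On Co6, P4 starts beside H6, and at the end it still stands beside H6. The measure is gas-phase electronic energy, from the starting minimum. The calculation found a 10.5 kcal/mol barrier. The path was traced from a single starting conformer. The guess for the barrier, 11.0 kcal/mol, ended up 0.5 kcal/mol too high. The second minimum sits 3.2 kcal/mol above the first, leaving 7.3 kcal/mol for the reverse step. On the end minus the start the forecaster named -5.0 kcal/mol, which is 8.2 kcal/mol too low.

How far had H6 travelled at the top of the climb? At the transition state C2-H6 is 1.63 Å, in the product form 1.18 Å. The guess of 1.70 Å for C2-H6 at the transition state was 0.07 Å too long. At the transition state Co6-H6 is 1.48 Å; it is 1.46 Å in the reactant form and 1.69 Å in the product form. The guess of 1.55 Å for Co6-H6 at the saddle point ended up 0.07 Å too long. Co6-C2 is 2.04 Å in the reactant form, 2.09 Å at the saddle point and 2.18 Å in the product form. At the end H6 and C2 are held by Co6 in an agostic contact that is not drawn. C2-C1 is 1.40 Å in the reactant form, 1.41 Å at the saddle and 1.49 Å in the product form, and Co6-C1 runs from 2.05 Å at the transition state to 1.96 Å in the product form. The angle C1-Co6-H6 measures 86° at the transition state. Co6-P4 runs from 2.16 Å in the reactant form to 2.22 Å at the transition state and to 2.23 Å in the product form, and Co6-C3 runs from 1.80 Å through 1.77 Å at the saddle to 1.76 Å.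

Forms with the ligands rearranged were not computed. No other reactive group of the molecule was examined. Zero-point energy is missing from the electronic energies, and a hydrogen moves in this step. The calculation did not choose which carbon ends on cobalt; the drawing set it.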